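`CC(=O)[N-:6][N+:2](C)=[CH2:3].O=[N+]([O-])[CH:7]=[CH2:4]`

Look first at the two partners, and at what sits on the atoms that will react. In the dipole `[CH2:3]=[N+:2](C)[N-:6]C(C)=O` an acetyl group sits on N6, and a methyl group sits on N2, the neighbour of N6. N6 carries the formal negative charge and N2 the formal positive one. The other end of the dipole, C3, is a methylene end, joined to N2 by a double bond. The alkene has a methylene end too, C4, and its other carbon, C7, carries the group that varies. The dipole stays the same in all four members. The nitro member has the alkene `C=C[N+](=O)[O-]`, the methyl member `C=CC`, the formyl member `C=CC=O` and the cyano member `C=CC#N`.

What happens to them? Take the nitro member as the example: `CC(=O)[N-:6][N+:2](C)=[CH2:3].O=[N+]([O-])[CH:7]=[CH2:4]>>CC(=O)[N:6]1[N:2](C)[CH2:3][C@H:7]([N+](=O)[O-])[CH2:4]1`. C3-C7 forms and N6-C4 forms. C3-N2 drops to a single bond, and C7-C4 drops to a single bond. Each product holds a five-membered ring with two nitrogens side by side.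

How do the groups sort as drawn? In every member the group stands directly on C7, a reacting atom. The formyl and the cyano group join C7 through a carbon that carries a multiple bond to a heteroatom. The nitro group joins it through nitrogen, and that nitrogen bears two oxygens. The methyl group has single bonds alone.

What would you predict from these drawings? The forecaster reasoned that the acetyl group would only partly drain the charge on N6. The forecaster concluded that the dipole would be the electron-rich partner. The barrier should then fall as the alkene becomes a better acceptor. The nitro group was thought to be the strongest acceptor, and the forecaster expected that it would give the lowest barrier. The formyl group should come next and should spread the developing charge well through its carbonyl. The cyano group should be a somewhat weaker acceptor than that carbonyl. The methyl group was thought to be a weak donor, and the forecaster expected that it would give the highest barrier.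

Time for energies. Here energies are given in electronic energy at ωB97M-V/def2-TZVP//B3LYP-D3(BJ)/def2-SVP in the gas phase, unless something else is named, and a barrier is counted from the separated molecules. How high are the four barriers? The blind forecast that the barriers would rise in the order the nitro member, the formyl member, the cyano member and the methyl member holds: in rising order of the barrier in electronic energy above the separated molecules at ωB97M-V/def2-TZVP//B3LYP-D3(BJ)/def2-SVP in the gas phase: the nitro member, 2.6 kcal/mol; the formyl member, 4.3 kcal/mol; the cyano member, 5.9 kcal/mol; the methyl member, 14.0 kcal/mol. The whole stretch amounts to a range of 11.4 kcal/mol between the lowest and the highest value of the barrier in electronic energy above the separated molecules at ωB97M-V/def2-TZVP//B3LYP-D3(BJ)/def2-SVP in the gas phase in the series. Next to it stands a range of 11.6 kcal/mol between the lowest and the highest value of the barrier in electronic energy above the separated molecules at B3LYP-D3(BJ)/def2-SVP in the gas phase in the series.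

Does the reaction energy change along with the barrier? In rising order of the reaction energy in electronic energy between the separate, relaxed molecules of the two sides at ωB97M-V/def2-TZVP//B3LYP-D3(BJ)/def2-SVP in the gas phase: the nitro member, -49.1 kcal/mol, and the methyl member, -49.0 kcal/mol, and the cyano member, -48.4 kcal/mol, about the same; the formyl member, -46.8 kcal/mol.

Now step inside the transition states. For what comes, the bond orders are of Wiberg's kind, in the IAO basis and the charges are IAO charges, at B3LYP-D3(BJ)/def2-SVP. The transition state is early in all four members.

Which charges come next? Start with the nitrogen end of the dipole. In rising order of the charge on N6 at the transition state: the methyl member, -0.31 e; the cyano member, -0.28 e, and the formyl member, -0.27 e, and the nitro member, -0.27 e, about the same. Then take the atom that bears the group. The calculation has a charge of -0.16 e on C7 at the transition state of the methyl member and a charge of -0.18 e on C7 at the transition state of the nitro member. Beside these stand a charge of -0.26 e on C7 at the transition state of the cyano member and a charge of -0.27 e on C7 at the transition state of the formyl member.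

Does the barrier go along with the charge on C7?

Among the four members, in two of the four pairs that differ in both, the lower barrier in electronic energy above the separated molecules at ωB97M-V/def2-TZVP//B3LYP-D3(BJ)/def2-SVP in the gas phase goes with the more negative charge on C7 at the transition state, in the other two with the less negative: the two do not go one way together; in two further pairs the barrier differs though that charge does not.

Now the two new bonds, N6-C4 and C3-C7. For the nitrogen end of the dipole, in rising order of the length of N6-C4 at the transition state: the formyl member, 2.06 Å, and the nitro member, 2.06 Å, and the cyano member, 2.09 Å, about the same; the methyl member, 2.28 Å. For the carbon end, in rising order of the length of C3-C7 at the transition state: the methyl member, 2.23 Å; the cyano member, 2.39 Å; the nitro member, 2.46 Å; the formyl member, 2.53 Å.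

Does the barrier go along with the C3-C7 distance at the transition state?

Among the four members, in five of the six pairs that differ in both, the lower barrier in electronic energy above the separated molecules at ωB97M-V/def2-TZVP//B3LYP-D3(BJ)/def2-SVP in the gas phase goes with the longer C3-C7 distance at the transition state, in the other one with the shorter.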